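Question: for the step `[CH2:2]=[N+:6]=[N-:4].C[C:8](C)=[CH:9]C1CCCC1>>C[C:8]1(C)[N:4]=[N:6][CH2:2][C@H:9]1C1CCCC1`, what barrier and what reaction energy does each of three levels of theory give?

Answer: C2-C9 and N4-C8 are the two bonds that have to form. C2 is the methylene carbon of the diazo compound and N4 is its terminal nitrogen. C8 and C9 are the two alkene carbons: C8 carries the two methyl groups, and C9 carries a hydrogen and the cyclopentyl ring. In the drawn product, C8-C9 drops to a single bond and C2-N6 drops to a single bond. Both of these atom pairs stay joined, so no bond has to break outright. As drawn, from left to right, this step is a 1,3-dipolar cycloaddition of a diazo compound to an alkene.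

At the saddle point the reacting atoms C2, N6, N4, C8 and C9 form a ring of five atoms. This structure and the minima on both sides were optimised at B3LYP-D3(BJ)/def2-SVP in the gas phase, and each other level here is a single point on those geometries. How high is the barrier at the level that located the structures, and what reaction energy goes with it? The setting, unless another is named: electronic energy, B3LYP-D3(BJ)/def2-SVP, the gas phase, with a barrier measured from the separated molecules. To reach the saddle point, the two molecules have to pass a 15.2 kcal/mol barrier at B3LYP-D3(BJ)/def2-SVP in the gas phase, in electronic energy, above the separated molecules. For the whole step, the calculation arrives at a -33.8 kcal/mol reaction energy at B3LYP-D3(BJ)/def2-SVP in the gas phase, in electronic energy, between the separate, relaxed molecules of the two sides.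

What barrier and what reaction energy does the next level give? The single point on the saddle point yields an 18.9 kcal/mol barrier at ωB97M-V/def2-TZVP//B3LYP-D3(BJ)/def2-SVP in the gas phase, in electronic energy, above the separated molecules. The single points on the minima give a -40.1 kcal/mol reaction energy at ωB97M-V/def2-TZVP//B3LYP-D3(BJ)/def2-SVP in the gas phase, in electronic energy, between the separate, relaxed molecules of the two sides. From B3LYP-D3(BJ)/def2-SVP to ωB97M-V/def2-TZVP//B3LYP-D3(BJ)/def2-SVP the barrier, counted from the separated molecules, rises by 3.7 kcal/mol; both barriers are in electronic energy in the gas phase.

The remaining level is ωB97X-D/6-311+G(d,p), and the questions are the same. Its single point on the saddle point comes to an 18.7 kcal/mol barrier at ωB97X-D/6-311+G(d,p)//B3LYP-D3(BJ)/def2-SVP in the gas phase, in electronic energy, above the separated molecules. Between the two sides of the step stands a -41.0 kcal/mol reaction energy at ωB97X-D/6-311+G(d,p)//B3LYP-D3(BJ)/def2-SVP in the gas phase, in electronic energy, between the separate, relaxed molecules of the two sides. From B3LYP-D3(BJ)/def2-SVP to ωB97X-D/6-311+G(d,p)//B3LYP-D3(BJ)/def2-SVP the barrier, counted from the separated molecules, rises by 3.5 kcal/mol; both barriers are in electronic energy in the gas phase.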